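`CS[C:8](=[S:5])[O:2][c:1]1ccc(OC(C)C)cc1`

C1-S5 has to form and C1-O2 has to break in `CS[C:8](=[S:5])[O:2][c:1]1ccc(OC(C)C)cc1>>CS[C:8]([S:5][c:1]1ccc(OC(C)C)cc1)=[O:2]`. The step drawn here, read from left to right, is a 1,3 shift of an aryl group from oxygen to sulfur in O-aryl thiono compounds.

Read the reactant from left to right. A methyl group sits on a sulfur atom, and that sulfur is joined to C8. C8 also carries S5 by a double bond and O2 by a single bond. O2 links C8 to C1, one of the six carbons of a benzene ring, and the ring bears an isopropoxy group on the carbon opposite C1. In the product C8 keeps the methylthio sulfur, but O2 stands on C8 by a double bond and S5 by a single bond, and S5 links C8 to C1. The drawing also holds a second pair of changes: O2-C8 rises to a double bond and C8-S5 drops to a single bond. The isopropoxy group and the methyl group on sulfur are drawn alike on both sides of the arrow.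

In the reactant C1, O2, C8 and S5 stand in a chain, and in the product the chain runs C1, S5, C8, O2. The ring carbon C1 changes partner from O2 to S5. Energies are given in electronic energy at B3LYP-D3(BJ)/def2-SVP in the gas phase and a barrier is counted from the minimum at the reactant end of the path, unless something else is named. By bond order is meant the Wiberg bond order in the IAO basis, by charge the IAO charge.

Look at C1 and its two partners. How long are C1-S5 and C1-O2 at a point on the climb, and what energy does that point carry? 25% into the stretch of the path in which the bonds change, the electronic energy at B3LYP-D3(BJ)/def2-SVP in the gas phase stands at 33.4 kcal/mol above the minimum at the reactant end of the path; C1-S5 is 2.47 Å long (bond order 0.20), C1-O2 is 1.67 Å long (0.72).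

Between the reactant with C1 on O2 and the product with C1 on S5 stands a transition state. Where does the transition state lie? The transition state lies at 48% of the stretch of the path in which the bonds change.

How high does it stand? Its height comes out as a barrier of 42.3 kcal/mol in electronic energy above the minimum at the reactant end of the path at B3LYP-D3(BJ)/def2-SVP in the gas phase. Right beside it, the calculation gives a barrier of 44.0 kcal/mol in electronic energy above the minimum at the reactant end of the path at ωB97M-V/def2-TZVP//B3LYP-D3(BJ)/def2-SVP in the gas phase.

Is this transition state early, central or late? Judged by how far the bond changes have come at the transition state, 53% on average (under 40% early, over 60% late), the transition state is central; the per cent of the stretch says where it lies on the way, which is another measure. Along the path the bonds change in one stage.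

The atoms to watch remain C1, S5 and O2. On the product side of the transition state, how long are C1-S5 and C1-O2? 96% into the stretch of the path in which the bonds change, the electronic energy at B3LYP-D3(BJ)/def2-SVP in the gas phase stands at 15.4 kcal/mol above the minimum at the reactant end of the path; C1-S5 is 2.02 Å long (bond order 0.93), C1-O2 is 2.28 Å long (0.03).

The point at 96% of that stretch is not the path's end: its energy stands 29.6 kcal/mol above the minimum at the product end of the path. The step carries a -14.2 kcal/mol reaction energy in electronic energy between the minima at the two ends of the path at B3LYP-D3(BJ)/def2-SVP in the gas phase.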